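`CC(=O)O[C:1]([CH:4]=[CH2:9])=[CH2:6].NC(=O)[CH:7]=[CH2:2]`

Start with what the drawings settle. Every member has a diene whose inner carbon C1 bears the varied group. C1 is also bonded to the methylene end C6 and to C4, and C4 is joined to the methylene end C9. The partner, `[CH2:2]=[CH:7]C(N)=O`, is the same throughout: its amide group sits on C7, and C2 is its methylene end.

What has to be known about the varied group is the atom that it places on C1. In `C=CC(=C)OC(C)=O`, the acetoxy member, and `C=CC(=C)OC`, the methoxy member, that atom is an oxygen. In `C=CC(=C)C(F)(F)F`, `C=CC(=C)C` and `C=CC(=C)CC`, the trifluoromethyl, methyl and ethyl members, it is a carbon.

The bond changes are common to all five, as the acetoxy member illustrates: `CC(=O)O[C:1]([CH:4]=[CH2:9])=[CH2:6].NC(=O)[CH:7]=[CH2:2]>>CC(=O)O[C:1]1=[CH:4][CH2:9][C@H:7](C(N)=O)[CH2:2][CH2:6]1`. Two bonds form, C9-C7 and C6-C2, and the reacting atoms make a ring of six atoms at the transition state. C4-C1 rises to a double bond, while C9-C4, C1-C6 and C7-C2 each drop to a single bond.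

Does the atom on C1 separate the barriers? Before comparing them, what exactly is being compared? Barriers are counted from the separated molecules; unless something else is named they are given in electronic energy, in the gas phase, at ωB97M-V/def2-TZVP//B3LYP-D3(BJ)/def2-SVP. The members are compared by their endo transition states, and the exo ones are left out.

Start with one oxygen member beside one carbon member: the barrier in electronic energy above the separated molecules at ωB97M-V/def2-TZVP//B3LYP-D3(BJ)/def2-SVP in the gas phase for the acetoxy member, 16.3 kcal/mol, and that for the trifluoromethyl member, 16.0 kcal/mol, are about the same. Within the carbon group, the barrier in electronic energy above the separated molecules at ωB97M-V/def2-TZVP//B3LYP-D3(BJ)/def2-SVP in the gas phase for the trifluoromethyl member, 16.0 kcal/mol, is lower than that for the methyl member, 17.4 kcal/mol. The other oxygen member still has to be placed: the barrier in electronic energy above the separated molecules at ωB97M-V/def2-TZVP//B3LYP-D3(BJ)/def2-SVP in the gas phase for the ethyl member, 16.9 kcal/mol, and that for the methoxy member, 17.2 kcal/mol, are about the same. All five lie within a range of 1.4 kcal/mol between the lowest and the highest value of the barrier in electronic energy above the separated molecules at ωB97M-V/def2-TZVP//B3LYP-D3(BJ)/def2-SVP in the gas phase in the series.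

Which other quantity should be checked against these barriers? Take the reaction energy. In rising order of the reaction energy in electronic energy between the separate, relaxed molecules of the two sides at ωB97M-V/def2-TZVP//B3LYP-D3(BJ)/def2-SVP in the gas phase: the acetoxy member, -51.9 kcal/mol; the trifluoromethyl member, -50.6 kcal/mol; the ethyl member, -47.7 kcal/mol, and the methyl member, -47.4 kcal/mol, about the same; the methoxy member, -46.1 kcal/mol.

A sceptic then looks at the transition state itself. How long is the forming bond C9-C7 there? In rising order of the length of C9-C7 at the transition state: the acetoxy member, 2.42 Å, and the ethyl member, 2.43 Å, and the methyl member, 2.43 Å, and the trifluoromethyl member, 2.45 Å, about the same; the methoxy member, 2.58 Å.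

A length is one measure and bond order is another: the bond orders are of Wiberg's kind, in the IAO basis and the charges are IAO charges, at B3LYP-D3(BJ)/def2-SVP. Where along the reaction do these structures stand? The transition state is early in all five members. For the two oxygen members, on average the two forming bonds stand at 37% of their change in bond order at the transition state of the acetoxy member, and on average the two forming bonds stand at 33% of their change in bond order at the transition state of the methoxy member.

How evenly do the two new bonds change? In rising order of the synchronicity at the transition state: the methoxy member, 0.63; the acetoxy member, 0.77, and the methyl member, 0.77, and the ethyl member, 0.78, and the trifluoromethyl member, 0.79, about the same.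

Which of the two new bonds has come further in the methoxy member? At the transition state of the methoxy member, C6-C2 is further along than C9-C7. And in the methyl member? C6-C2 is further along than C9-C7 at the transition state of the methyl member.

One atom remains to be checked. C6 is directly bonded to C1, the carbon that bears the varied group. What charge does C6 carry? The calculation places -0.29 e on C6 at the transition state of the methoxy member, beside -0.28 e on C6 at the transition state of the acetoxy member and -0.24 e on C6 at the transition state of the trifluoromethyl member.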